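`CC(C)(C)[C:4]1=[CH:1][S:8][C@H:3]1C>>CC(C)(C)/[C:4](=[CH:3]\C)[CH:1]=[S:8]`

`COc1ccc([C:4]2=[CH:1][S:8][C@@H:3]2C)cc1>>COc1ccc(/[C:4]([CH:1]=[S:8])=[CH:3]\C)cc1`

Read from left to right, both reactions drawn here are of one class: each is a four-electron ring opening of a 2H-thiete.

Both the tert-butyl member and the 4-methoxyphenyl member start from the same ring of four atoms: three carbons and one sulfur. In this ring, C1 carries a hydrogen and is double-bonded to C4, S8 links C1 to C3, and C3 carries a methyl group and a hydrogen and closes the ring through its single bond to C4. The bond changes are shared by the two reactions. S8-C3 breaks, and the drawing has no bond forming between separate atoms. The ring thereby opens to a chain. C1-C4 drops to a single bond, while C4-C3 and S8-C1 each rise to a double bond. The one group that is changed stands on C4: a tert-butyl group in the tert-butyl member, and a 4-methoxyphenyl group in the 4-methoxyphenyl member. C4 is neither end of the breaking bond; it is directly bonded to C3, which is one end, and it belongs to both C1-C4 and C4-C3. Each product is an open-chain thioaldehyde: C1 bears a hydrogen and the double bond to S8, and it is attached to C4, which carries the changed group and is double-bonded to C3, the carbon with the methyl group.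

A barrier means, for both members, the height above the reactant at its lowest located minimum; no lower barrier is named where the two lie within 1.0 kcal/mol; each structure is the one optimised at B3LYP-D3(BJ)/def2-SVP, whatever the level of its energy; every barrier below is an electronic energy in the gas phase. At B3LYP-D3(BJ)/def2-SVP, the tert-butyl member has a barrier of 23.8 kcal/mol and the 4-methoxyphenyl member one of 22.3 kcal/mol: the 4-methoxyphenyl member has the lower barrier, by 1.5 kcal/mol. The tert-butyl member's barrier stands at 23.6 kcal/mol and the 4-methoxyphenyl member's at 22.1 kcal/mol at B3LYP-D3(BJ)/def2-TZVP; the gap is 1.5 kcal/mol, and the lower barrier is the 4-methoxyphenyl member's. Going from B3LYP-D3(BJ)/def2-SVP to B3LYP-D3(BJ)/def2-TZVP, the barrier of the tert-butyl member moves by -0.2 kcal/mol, that of the 4-methoxyphenyl member by -0.2 kcal/mol: taken as the 4-methoxyphenyl member's barrier less the tert-butyl member's, the gap is -1.5 kcal/mol before the change and after, the same to the tenth. Across 114 counted pairs of 91 reactions in this class, a gap moves by 0.3 kcal/mol in the median where a barrier moves by 0.2 kcal/mol (sizes alone), and by 0.6 kcal/mol or less in eight pairs of ten; of the 72 pairs whose gap is called at B3LYP-D3(BJ)/def2-SVP, the order at B3LYP-D3(BJ)/def2-TZVP is the same in 66, the reverse in none and too close to call in 6; the count takes in this pair too. With a further pair of the class in view, carry the gap over from B3LYP-D3(BJ)/def2-SVP to B3LYP-D3(BJ)/def2-TZVP unchanged and allow 0.6 kcal/mol, which covers eight cases of ten; a single barrier moves no further here than a gap: 0.2 kcal/mol in the median against 0.3 kcal/mol; these numbers are on the change of level alone, not on how true either level is. The gap of this pair moves by 0.0 kcal/mol, which lies within the 0.6 kcal/mol that covers eight cases of ten; the pair's order holds: the 4-methoxyphenyl member has the lower barrier at B3LYP-D3(BJ)/def2-SVP and at B3LYP-D3(BJ)/def2-TZVP.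

How often such an estimate holds was counted on some computed cases of the class; for further cases it may hold less often.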